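`C=C[CH:3](N)[OH:6]`

Bonds to make and break among H3, H6, C3 and O6, as drawn: `C=C[CH:3](N)[OH:6]>>C=C[C:3](N)=[O:6].[H][H]`. Sorted by what happens to the bonds, this step stands with steps that start from one molecule, from two public data sets, recomputed alike, in which likewise a hydrogen-hydrogen bond forms, a carbon-hydrogen bond breaks, a hydrogen-oxygen bond breaks and a carbon-oxygen single bond becomes a double bond. The class takes in which changing bonds share an atom and leaves out all else in a structure; in size the members go up to 9 non-hydrogen atoms. One molecule goes in, `C=C[CH:3](N)[OH:6]`: a chain of three carbons with a carbon-carbon double bond at one end and C3 at the other. Besides the vinyl group, C3 carries an amino group, the oxygen O6 and the hydrogen H3. O6 is a hydroxyl oxygen, bonded to C3 and H6 and to nothing else. The two hydrogens to watch, H3 and H6, stand on neighbouring atoms, with C3-O6 as the link between them. C3-H3 breaks and O6-H6 breaks. At the saddle point the reacting atoms C3, O6, H6 and H3 form a ring of four atoms. New on the product side: H6-H3 forms and comes away as dihydrogen, `[H][H]`, and C3-O6 rises to a double bond in the primary amide `C=C[C:3](N)=[O:6]`, where C3 bears O6, the amino group and the vinyl group and O6 bears no hydrogen. Geometries from B3LYP-D3(BJ)/def2-SVP; on them electronic energies in the gas phase, barriers from the minimum at the reactant end of the path. This step's barrier is 63.0 kcal/mol at B3LYP/def2-SVP and 62.2 kcal/mol at B3LYP-D3(BJ)/def2-SVP: it moves by -0.8 kcal/mol. In its class, 106 steps computed alike, the same change comes to -0.5 kcal/mol in the median and to between -1.0 kcal/mol and -0.3 kcal/mol in eight of ten: this step lies inside that span. The class's median move is small, -0.5 kcal/mol, so it is the allowance that counts; for a next step computed alike expect the barrier at B3LYP-D3(BJ)/def2-SVP within 0.5 kcal/mol of its barrier at B3LYP/def2-SVP plus the class's median: of the steps counted, eight of ten or more bear that out. Two distances for this step: 0.8 kcal/mol between its barriers at B3LYP/def2-SVP and at B3LYP-D3(BJ)/def2-SVP as they stand, 0.3 kcal/mol once the median is added (62.5 kcal/mol): the latter is within the allowance. The 106 steps counted include this step.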